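Read from the drawing, the reaction `C[C:8](=[O:6])[C@@H:3](CC#N)[Si:4](C)(C)C>>C/[C:8]([O:6][Si:4](C)(C)C)=[CH:3]/CC#N` has a trimethylsilyl group, a cyanomethyl group and a hydrogen on C3, and next to C3 an acetyl group whose carbonyl carbon is C8 and whose carbonyl oxygen is O6. The step drawn here, read from left to right, is a 1,3-shift of a silyl group from carbon to oxygen.

The reactant is a methyl ketone with silicon on its alpha carbon: four different groups stand on C3, and the drawing fixes the configuration of this stereocentre. Si4 carries three methyl groups and is bonded to C3, while O6 is bonded to C8 alone, by a double bond. The product is a silyl enol ether. On the product side the new bond is Si4-O6, and the bond that is gone is Si4-C3: Si4 passes from C3 to O6. C3-C8, a single bond in the reactant, rises to a double bond. C8-O6 drops to a single bond. In the product, O6 links C8 to silicon, C8 also carries the methyl group, and C3 carries the hydrogen and the cyanomethyl group. The double bond is drawn with the methyl group on C8 trans to the cyanomethyl group on C3.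

The two levels differ in how the energy is computed, not in the structures: the geometries are those of B3LYP-D3(BJ)/def2-SVP; a reaction energy is the difference between the reactant and the product, each at its lowest located minimum; the energies are electronic, in the gas phase. From B3LYP-D3(BJ)/def2-SVP to ωB97M-V/def2-TZVP this step's reaction energy goes from -11.1 kcal/mol to -12.3 kcal/mol: a shift of -1.2 kcal/mol. In this class, with 203 steps counted, shifts run from -2.6 kcal/mol to -0.4 kcal/mol in eight cases of ten, with a median of -1.8 kcal/mol; this step is among those counted and lies inside that span. For a further step of this class, the class's rule gives that step's reaction energy at ωB97M-V/def2-TZVP as the one at B3LYP-D3(BJ)/def2-SVP less 1.8 kcal/mol, allowing 1.4 kcal/mol, as far as that span reaches from the median; what the margin covers is the shift's spread among the counted steps, not the error of either level. This step by the rule: -11.1 kcal/mol less 1.8 kcal/mol comes to -12.9 kcal/mol, against -12.3 kcal/mol at ωB97M-V/def2-TZVP, a gap of 0.6 kcal/mol, inside the margin.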